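`N#CC[C:2]1=[CH:6][C:5](=O)[C@@H:3]1Cl`

Start with the substituents on the reactant, a four-membered ring with one carbonyl group in it. C3 is the saturated ring carbon: it carries a chlorine and a hydrogen, and it is bonded to C2 and to C5. C5 is the carbonyl carbon. Next to it stands C6, which carries one hydrogen and is doubly bonded to C2. C2 carries the cyanomethyl group, whose methylene stands between the ring and the cyano group. The reaction as drawn is `N#CC[C:2]1=[CH:6][C:5](=O)[C@@H:3]1Cl>>N#CC/[C:2]([CH:6]=[C:5]=O)=[CH:3]\Cl`.

The step drawn here, read from left to right, is an electrocyclic ring opening of a cyclobutenone to a vinylketene.

Which bonds have to change? Compare the two sides atom by atom. C5-C3 breaks, so the ring is gone on the right-hand side. C5-C6 rises to a double bond, and C5 keeps its oxygen, so C5 becomes the ketene carbon. C2-C3 rises to a double bond, and C6-C2 drops to a single bond. The chlorine stays on C3 and the cyanomethyl group stays on C2.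

What should such a change cost, and what shape should the path have? The forecaster assumed that the unsubstituted ring would set the scale of the barrier. The forecaster reasoned that the chlorine should turn outward and trim that barrier a little. The forecaster thought that the chlorine might ease the cleavage by stabilizing the partly radical or cationic character at C3. The cyanomethyl group should be close to a spectator, since a methylene would insulate it from C2. The forecaster argued that the gain from opening the four-membered ring would be largely offset by the ketene and the lost carbon-carbon sigma bond. The transition state should then be central, roughly midway. The forecaster pictured a single conrotatory motion and expected one concerted stage with no intermediate on the path.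

Now the path itself, from the reactant end onward. For what comes next, the level is B3LYP-D3(BJ)/def2-SVP in the gas phase and the energies are given in electronic energy, unless something else is named; a barrier is counted from the minimum at the reactant end of the path. The bond orders are of Wiberg's kind, in the IAO basis.

Where do the atoms stand near the start of the stretch in which the bonds change? The bond to watch is C5-C3, the one that breaks, with its length and its bond order side by side. At 3% of the stretch of the path in which the bonds change the electronic energy at B3LYP-D3(BJ)/def2-SVP in the gas phase is 10.4 kcal/mol above the minimum at the reactant end of the path, with C5-C3 at 1.64 Å (bond order 0.84).

Where is the top of the climb? The transition state lies at 61% of the stretch of the path in which the bonds change. For the breaking bond itself, C5-C3 reaches half of its change at 57% of that stretch. The blind forecast that the transition state would be central holds: judged by how far the bond changes have come, the transition state is central.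

How high is that top? The calculation puts the climb at a 23.8 kcal/mol barrier in electronic energy above the minimum at the reactant end of the path at B3LYP-D3(BJ)/def2-SVP in the gas phase. Beside it stands a 27.2 kcal/mol barrier in electronic energy above the minimum at the reactant end of the path at ωB97M-V/def2-TZVP//B3LYP-D3(BJ)/def2-SVP in the gas phase. On the height, the blind forecast of 27.0 kcal/mol for the barrier in electronic energy above the minimum at the reactant end of the path at B3LYP-D3(BJ)/def2-SVP in the gas phase lies 3.2 kcal/mol over the calculated value.

How many stages does the path have? The blind forecast that the path would run in one stage holds: the path runs in one stage.

Across the saddle point, the same bond is the thing to look at once more: what is left of C5-C3 near the close of the stretch? At 99% of the stretch of the path in which the bonds change the electronic energy at B3LYP-D3(BJ)/def2-SVP in the gas phase is 11.7 kcal/mol above the minimum at the reactant end of the path, with C5-C3 at 2.48 Å (bond order 0.10).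

The point at 99% of that stretch is not the path's end: its energy stands 13.9 kcal/mol above the minimum at the product end of the path.

The calculation gives a reaction energy of -2.2 kcal/mol in electronic energy between the minima at the two ends of the path at B3LYP-D3(BJ)/def2-SVP in the gas phase.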